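The forecaster thought of separated charges at first sight of `c1c(C2[C@@H]([C@@H]3[C@@H]([C@H](O)C)C(=O)N3C=2[C@:8]([O-:9])(OCC(F)(F)F)[NH2+:5]CCC)C)sc2c(ncn12)C(c1sccc1)=O.c1cc[c:6](=[O:11])[nH:10]c1>>[NH:5]([C@@:8](C1N2C([C@@H]([C@H]2[C@@H](C)C=1c1cn2cnc(C(=O)c3cccs3)c2s1)[C@@H](C)O)=O)([OH:9])OCC(F)(F)F)CCC.[n:10]1cccc[c:6]1[OH:11]`. What happens here is a proton relay by way of 2-pyridone that turns a zwitterionic tetrahedral adduct into the neutral form. Reading the drawing: C8 carries O9 with its negative charge, N5 with its positive charge, the trifluoroethoxy group and a ring carbon. H5 is bonded to N5, H10 is bonded to N10 of the pyridone, and O11 is the carbonyl oxygen on C6. O9-H10 and H5-O11 form, while N5-H5 and N10-H10 break.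

In the gas phase, the forecaster judged the charge-separated reactant to be very high in energy. It reasoned that the naked alkoxide O9 should be an extremely strong base and that the ammonium N5 should be a strong acid. The forecaster argued that neutralising these charges should release far more energy than the pyridone would pay for becoming its hydroxy tautomer. It expected an early transition state. The cyclic arrangement should suit proton movement and should need little reorganisation of heavy atoms. The forecaster expected the barrier to be mainly the cost of distorting the pyridone and of drawing the partners closer.

Both protons were expected to move in one concerted but asynchronous event. The forecaster reasoned that the alkoxide should be the dominant driving force. It expected N10-H10 to be stretched in the reactant and substantially elongated at the saddle point. H10 should be roughly shared between N10 and O9 there. H5 was expected to have moved less. The forecaster argued that O11 should become strongly basic only once the pyridone had lost H10 and gained anionic character. N5-H5 should therefore be stretched beyond a normal ammonium length and should stay clearly intact.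

Now to the calculation. A neural network potential named OrbMol v2 yielded both energies and geometries. Barriers count from the reactant-side minimum, as gas-phase electronic energy; at the start of the path the molecules form one complex. Energies come before geometry in these notes. The step comes out with a reaction energy of -3.5 kcal/mol, from the first minimum to the last, with the products still together as one complex. For the height of the saddle point, the calculation shows a 5.1 kcal/mol barrier. The blind forecast of 3.0 kcal/mol for the barrier lay 2.1 kcal/mol too low. The barrier is counted from a single conformer and arrangement of the partners, and a lower one is not ruled out.

Geometry next, beginning with the bonds that form. The optimised structures set O9-H10 measuring 1.00 Å at the product end of the path beside H5-O11 at 0.99 Å at the product end of the path. O9-H10 at the saddle, 1.38 Å, is longer than H5-O11, 1.18 Å. The bond orders are Wiberg's, taken from GFN2-xTB. The forming bonds show O9-H10 with a bond order of 0.26 in the transition structure and H5-O11 with a bond order of 0.48. Across the relay, the bonds giving up hydrogen have N5-H5 with a bond order of 0.38 and N10-H10 with a bond order of 0.62. O9 is bonded to C8 and O11 is bonded to C6. For those carbon-oxygen bonds the saddle point has C8-O9 with a bond order of 1.18 and O11-C6 with a bond order of 1.31.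

Back to lengths for the bonds that break. Next comes the hydrogen on N5, with N5-H5 of length 1.05 Å at the path's reactant end and N5-H5 measuring 1.33 Å at the saddle point. The guess of 1.12 Å for N5-H5 ended up 0.21 Å too short. For H10 on N10, the computed geometries have N10-H10 at 1.04 Å at the reactant end of the path and N10-H10 measuring 1.14 Å at the saddle. The guess of 1.30 Å for N10-H10 turned out 0.16 Å too long. The potential imitates ωB97M-V with def2-TZVPD. A fit to DFT on related steps lowered the energy of the saddle point by three tenths of a kcal/mol. The electronic energies contain no zero-point energy, while a hydrogen moves in this step.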